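Which bonds change in this molecule, and how high is its barrier?

Start with the groups at the reacting atoms, as drawn in `CO/[C:2]([CH:5]=[CH2:6])=[CH:1]\COC/[CH:3]=[CH:8]/OC>>CO[C:2]1=[CH:5][CH2:6][C@@H:8](OC)[C@@H:3]2COC[C@@H:1]12`. The step drawn here, read from left to right, is an intramolecular Diels-Alder reaction.

The reactant is one open chain, and both reacting partners belong to it. The diene runs over four carbons: C6, C5, C2 and C1. There is a double bond between C6 and C5, a single bond between C5 and C2, and a double bond between C2 and C1. C6 is a bare methylene end with two hydrogens, and C5 carries one hydrogen. C2 carries a methoxy group and no hydrogen, and C1 carries one hydrogen and the linking chain. That chain runs from C1 through a methylene, an ether oxygen and a second methylene to C3, which leaves three atoms between C1 and C3. C3 carries one hydrogen and is double-bonded to C8, and C8 carries one hydrogen and the second methoxy group of the molecule.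

Two bonds form. C6-C8 joins the methylene end of the diene to the methoxy-bearing carbon of the other double bond, and C1-C3 joins the two carbons that carry the linking chain. C6-C5 drops to a single bond, C2-C1 drops to a single bond, and C8-C3 drops to a single bond, while C5-C2 rises to a double bond.

The product `CO[C:2]1=[CH:5][CH2:6][C@@H:8](OC)[C@@H:3]2COC[C@@H:1]12` has a new six-membered carbon ring made of C1, C2, C5, C6, C8 and C3. The linking chain now belongs to a five-membered ring with its oxygen, fused to the carbon ring along C1-C3. C2 keeps its methoxy group and stands in the one remaining double bond, and C8, C3 and C1 are now stereocentres, each bearing one hydrogen.

B3LYP-D3(BJ)/def2-SVP for energies, geometries and harmonic frequencies alike, an ideal gas at 298.15 K and 1 atm; in this class one molecule passes through the saddle point, and barriers count from the reactant at its lowest located minimum. A Gibbs free energy of activation adds to the electronic barrier the changes in zero-point energy, thermal enthalpy and, times minus the temperature, entropy. The barrier goes from 28.6 kcal/mol in electronic energy to 31.6 kcal/mol in free energy: by +3.0 kcal/mol. One molecule keeps its translation and nearly all its rotation: the entropy term alone comes to +4.1 kcal/mol. Four in five of 338 counted reactions of the class show a correction from +2.8 kcal/mol to +5.1 kcal/mol, median +4.1 kcal/mol; here it lies inside that range. A margin of 1.3 kcal/mol around the electronic barrier plus 4.1 kcal/mol took in at least four in five of these reactions: keep it for a further reaction. Here: 32.7 kcal/mol by the sum, 31.6 kcal/mol by the calculation: 1.1 kcal/mol apart, inside the margin.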